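`CC(=O)OC[C@:8]1(c2ccccc2)[CH2:3][C:6](=O)[O:2]1`

C8 carries a phenyl ring and a methylene arm that ends in an acetate ester, bound through the ester's alkoxy oxygen. Next to C8 sits C3, a plain methylene with two hydrogens and no other group on it. The neighbour of C3 on the far side is C6, a carbonyl carbon with its own exocyclic oxygen. Here is the whole reaction as drawn: `CC(=O)OC[C@:8]1(c2ccccc2)[CH2:3][C:6](=O)[O:2]1>>CC(=O)OC[C:8](c1ccccc1)=[CH2:3].O=[C:6]=[O:2]`. The reactant is a cyclic ester. C8, C3, C6 and O2 make up a ring of four atoms, and O2 is the ring oxygen, joined to C8 on one side and to the carbonyl carbon C6 on the other. C8 is a stereocentre, with four different substituents: O2, C3, the phenyl ring and the arm. Two ring bonds go in this step: C3-C6 breaks and C8-O2 breaks. The ring is gone and one molecule becomes two. One of them is carbon dioxide, where O2-C6 rises to a double bond and C6 now bears two doubly bonded oxygens. The other is an alkene, where C3-C8 rises to a double bond, C3 is now a terminal methylene and C8 is an alkene carbon, no longer a stereocentre.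

A card (a summary in numbers, counted over reactions of one class) of this reaction's class rests on 33 reactions that we have computed ourselves; each is, as drawn, a loss of carbon dioxide from a beta-lactone ([2+2] cycloreversion to an alkene); all of them start from a 4,4-disubstituted, 3-substituted, 4-substituted or 3,3,4-trisubstituted beta-lactone. All energies here are electronic, at ωB97M-V/def2-TZVP//B3LYP-D3(BJ)/def2-SVP in the gas phase, and a barrier is measured from the minimum at the reactant end of the path. The barriers on the card centre on a median of 41.7 kcal/mol and, for eight of ten, stay between 34.9 kcal/mol and 47.1 kcal/mol. For a member left out, the estimate by the others' median lies 3.9 kcal/mol from its calculated barrier on the mean; it comes within two kcal/mol for 21% of the members. Made without this reaction, the estimate is 41.7 kcal/mol. For this reaction the calculation gives a barrier of 39.6 kcal/mol. This barrier lies inside the span in which eight of ten of the card's barriers lie. The estimate came out 2.1 kcal/mol too high, a miss smaller than the card's mean error of 3.9 kcal/mol. At the saddle point, the card has C3-C6 between 1.68 Å and 1.75 Å in eight of ten reactions and estimates 1.73 Å; calculated: 1.73 Å; the card has C8-O2 between 2.19 Å and 2.30 Å in eight of ten reactions and estimates 2.22 Å; calculated: 2.24 Å.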